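Notes to self on the ring closure of `N[C:8](=[C:5](N)N)/[CH:7]=[CH:4]/N` to `N[C:8]1=[CH:7][C@H:4](N)[C:5]1(N)N`.

One new bond: C5-C4 forms, and it joins the two ends of the four-carbon chain C5, C8, C7, C4. Along with that, the drawn double bonds move. C5-C8 drops to a single bond, C8-C7 rises to a double bond, and C7-C4 drops to a single bond. Nothing is broken outright; the atoms stay attached to the neighbours they had, and the chain gets one extra link. C5 carries two amino groups, C8 carries one, C4 carries one, and C7 has only its hydrogen. In the product C5 is a saturated carbon with both amino groups still on it, and C4 has become a stereocentre.

At the saddle point the reacting atoms C5, C8, C7 and C4 form a ring of four atoms. Every atom of that ring takes part in a changing bond, so there is no spectator inside it.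

What I want from these notes: how high is the climb to that saddle point, and how does the number move when the same stationary points are re-evaluated at the other levels? Where does the product minimum lie against the reactant minimum?

Convention for everything below: the level is B3LYP-D3(BJ)/def2-SVP in the gas phase and the energies are given in electronic energy, unless something else is named; a barrier is counted from the minimum at the reactant end of the path. The saddle point and the two minima on either side were optimised there; the other levels are single points on those structures.

Starting with the geometry's own level, the calculation gives a 32.6 kcal/mol barrier in electronic energy above the minimum at the reactant end of the path at B3LYP-D3(BJ)/def2-SVP in the gas phase. For the product side it gives a reaction energy in electronic energy between the minima at the two ends of the path at B3LYP-D3(BJ)/def2-SVP in the gas phase that comes to 11.7 kcal/mol.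

Next, the same level with the dispersion term switched off. The calculation gives a 33.7 kcal/mol barrier in electronic energy above the minimum at the reactant end of the path at B3LYP/def2-SVP//B3LYP-D3(BJ)/def2-SVP in the gas phase. Stated as a difference, at B3LYP-D3(BJ)/def2-SVP, in electronic energy, the D3(BJ) dispersion term lowers the barrier, counted from the minimum at the reactant end of the path, by 1.1 kcal/mol. The product side here shows a reaction energy in electronic energy between the minima at the two ends of the path at B3LYP/def2-SVP//B3LYP-D3(BJ)/def2-SVP in the gas phase that comes to 12.6 kcal/mol.

Then the first of the two triple-zeta single points. The calculation gives a 34.4 kcal/mol barrier in electronic energy above the minimum at the reactant end of the path at M06-2X/def2-TZVP//B3LYP-D3(BJ)/def2-SVP in the gas phase. Against my starting value, going from B3LYP-D3(BJ)/def2-SVP to M06-2X/def2-TZVP//B3LYP-D3(BJ)/def2-SVP, in electronic energy in the gas phase, raises the barrier, counted from the minimum at the reactant end of the path, by 1.8 kcal/mol. For the two minima this calculation gives a reaction energy in electronic energy between the minima at the two ends of the path at M06-2X/def2-TZVP//B3LYP-D3(BJ)/def2-SVP in the gas phase that comes to 9.0 kcal/mol.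

Then the remaining level. For the two minima the calculation gives a reaction energy in electronic energy between the minima at the two ends of the path at ωB97M-V/def2-TZVP//B3LYP-D3(BJ)/def2-SVP in the gas phase that comes to 6.3 kcal/mol. For the climb it gives a 33.0 kcal/mol barrier in electronic energy above the minimum at the reactant end of the path at ωB97M-V/def2-TZVP//B3LYP-D3(BJ)/def2-SVP in the gas phase. Against the starting value, going from B3LYP-D3(BJ)/def2-SVP to ωB97M-V/def2-TZVP//B3LYP-D3(BJ)/def2-SVP, in electronic energy in the gas phase, moves the barrier, counted from the minimum at the reactant end of the path, by 0.4 kcal/mol, which counts as about the same.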